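`C[CH3:6].O[C:9]1(O)[O:4][CH2:3]1`

Start with the bonds. C6-H6 in ethane breaks. In the three-membered ring of the second molecule, C3-C9 breaks and C3-O4 breaks. Two bonds form, C6-C3 and C3-H6. The labelled equation is `C[CH3:6].O[C:9]1(O)[O:4][CH2:3]1>>O[C:9](O)=[O:4].C[CH2:6][CH3:3]`.

Read as a synthetic chemist reads it, the methylene carbon C3 leaves its ring and ends up between C6 and H6. Ethane `CC` turns into propane `C[CH2:6][CH3:3]`. The ring compound `O[C:9]1(O)[CH2:3][O:4]1` carries two hydroxyl groups on C9, and what remains of it after C3 has gone is `[O:4]=[C:9](O)O`, in which C9-O4 rises to a double bond. All of this is drawn as one step.

The saddle point and the minima on both sides of it were optimised at B3LYP-D3(BJ)/def2-SVP in the gas phase. The other levels are single points on those structures. That leaves three questions. What does the dispersion term do to the height of this barrier? What does going to the other level do to it? And how high is the barrier in each case?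

A convention is needed for the energies: what follows is electronic energy at B3LYP-D3(BJ)/def2-SVP in the gas phase wherever nothing else is named, with each barrier counted from the separated molecules.

On the dispersion term, at B3LYP-D3(BJ)/def2-SVP, in electronic energy, the D3(BJ) dispersion term lowers the barrier, counted from the separated molecules, by 5.2 kcal/mol.

For the second change of level, going from B3LYP-D3(BJ)/def2-SVP to M06-2X/def2-TZVP//B3LYP-D3(BJ)/def2-SVP, in electronic energy in the gas phase, raises the barrier, counted from the separated molecules, by 3.8 kcal/mol.

Now the heights themselves, beginning with the level of the geometries. For C3 going in between C6 and H6, the calculation finds a barrier of 58.0 kcal/mol in electronic energy above the separated molecules at B3LYP-D3(BJ)/def2-SVP in the gas phase.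

With the dispersion term left out, the same step has a barrier of 63.2 kcal/mol in electronic energy above the separated molecules at B3LYP/def2-SVP//B3LYP-D3(BJ)/def2-SVP in the gas phase.

The third value for this step is a barrier of 61.9 kcal/mol in electronic energy above the separated molecules at M06-2X/def2-TZVP//B3LYP-D3(BJ)/def2-SVP in the gas phase.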